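How high is the barrier of this step, and how far does the number differ from one level of theory to another?

Begin with the ring of atoms in which the bonds change: in `CO[c:1]1o[cH:6][cH:2][cH:3]1.FC(F)C[CH:5]=[O:9]>>CO[C@:1]12O[C@H:6]([CH:2]=[CH:3]1)[O:9][C@@H:5]2CC(F)F`, the reacting atoms C1, C3, C2, C6, O9 and C5 form a ring of six atoms at the saddle point. Now read the structures. C1 carries the methoxy group, and both C1 and C6 are bonded to the oxygen of the five-membered ring. C5 is the aldehyde carbon, O9 is its oxygen, and the difluoroethyl chain stands on C5. Two bonds form, C1-C5 and C6-O9. C5-O9 drops to a single bond. C1-C3 and C2-C6 drop to single bonds, and C3-C2 rises to a double bond. The step drawn here, read from left to right, is a hetero-Diels-Alder reaction of a diene with a heterodienophile. The transition state is endo.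

The saddle point and the minima on both sides were optimised at B3LYP-D3(BJ)/def2-SVP, and every other level here is a single point on those geometries. Two questions are open. How high does the saddle point stand, and what separates the two sides of the step? Energies are given in electronic energy at B3LYP-D3(BJ)/def2-SVP in the gas phase and a barrier is counted from the separated molecules, unless something else is named. For the saddle point, the calculation gives a barrier of 20.7 kcal/mol at B3LYP-D3(BJ)/def2-SVP in the gas phase, in electronic energy, above the separated molecules. Between the two sides of the step stands a reaction energy of 0.6 kcal/mol at B3LYP-D3(BJ)/def2-SVP in the gas phase, in electronic energy, between the separate, relaxed molecules of the two sides.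

What do the other levels give? Take M06-2X/6-311+G(d,p) to begin with, which yields a barrier of 22.4 kcal/mol at M06-2X/6-311+G(d,p)//B3LYP-D3(BJ)/def2-SVP in the gas phase, in electronic energy, above the separated molecules. Its figure for the two sides is a reaction energy of -3.6 kcal/mol at M06-2X/6-311+G(d,p)//B3LYP-D3(BJ)/def2-SVP in the gas phase, in electronic energy, between the separate, relaxed molecules of the two sides. How many kcal/mol lie between this barrier and the reference? With B3LYP-D3(BJ)/def2-SVP as the reference, M06-2X/6-311+G(d,p)//B3LYP-D3(BJ)/def2-SVP gives a barrier, counted from the separated molecules, that is 1.7 kcal/mol higher, in electronic energy in the gas phase.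

Then comes PBE0-D3(BJ)/def2-SVP, with a barrier of 17.7 kcal/mol at PBE0-D3(BJ)/def2-SVP//B3LYP-D3(BJ)/def2-SVP in the gas phase, in electronic energy, above the separated molecules. For the same pair of sides, the figure is a reaction energy of -6.7 kcal/mol at PBE0-D3(BJ)/def2-SVP//B3LYP-D3(BJ)/def2-SVP in the gas phase, in electronic energy, between the separate, relaxed molecules of the two sides. Set against the reference, with B3LYP-D3(BJ)/def2-SVP as the reference, PBE0-D3(BJ)/def2-SVP//B3LYP-D3(BJ)/def2-SVP gives a barrier, counted from the separated molecules, that is 3.0 kcal/mol lower, in electronic energy in the gas phase.

The last two levels are a pair that differ in basis set. The first of the pair has a barrier of 22.6 kcal/mol at ωB97X-D/def2-SVP//B3LYP-D3(BJ)/def2-SVP in the gas phase, in electronic energy, above the separated molecules, and for the two sides it has a reaction energy of -3.2 kcal/mol at ωB97X-D/def2-SVP//B3LYP-D3(BJ)/def2-SVP in the gas phase, in electronic energy, between the separate, relaxed molecules of the two sides. With B3LYP-D3(BJ)/def2-SVP as the reference, ωB97X-D/def2-SVP//B3LYP-D3(BJ)/def2-SVP gives a barrier, counted from the separated molecules, that is 1.9 kcal/mol higher, in electronic energy in the gas phase. The second of the pair has a barrier of 25.6 kcal/mol at ωB97X-D/def2-TZVP//B3LYP-D3(BJ)/def2-SVP in the gas phase, in electronic energy, above the separated molecules, and for the two sides it has a reaction energy of 0.7 kcal/mol at ωB97X-D/def2-TZVP//B3LYP-D3(BJ)/def2-SVP in the gas phase, in electronic energy, between the separate, relaxed molecules of the two sides. With B3LYP-D3(BJ)/def2-SVP as the reference, ωB97X-D/def2-TZVP//B3LYP-D3(BJ)/def2-SVP gives a barrier, counted from the separated molecules, that is 4.9 kcal/mol higher, in electronic energy in the gas phase. Outside that comparison, ωB97M-V/def2-TZVP, which benchmarks usually find more accurate, gives this step a barrier of 22.9 kcal/mol and a reaction energy of -3.8 kcal/mol on the same geometries. In electronic energy the step is therefore downhill, not uphill.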